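Let us begin with what is on the board. The first partner is `C[CH:6]=[O:3]`: C6 carries a methyl group and a hydrogen, and it is double-bonded to O3. The second partner is `C/[CH:8]=[C:9](/C)N`: C8 carries a methyl group and a hydrogen, C9 carries a methyl group and an amino group, and a double bond joins these two carbons. So the amino group sits directly on one of the reacting carbons, and every reacting carbon has a methyl group on it. The whole step, with its labels, is `C[CH:6]=[O:3].C/[CH:8]=[C:9](/C)N>>C[CH:6]1[O:3][CH:8](C)[C:9]1(C)N`.

Now we read the changes off the drawing. Two bonds form, C9-C6 and C8-O3. C9-C8 drops to a single bond, and C6-O3 drops to a single bond. Neither of those two pairs comes apart, so the drawn product has a four-membered ring of C6, O3, C8 and C9. O3 ends up joined to two carbons, and C9 keeps both its methyl group and its amino group.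

Next comes what someone would say from these structures alone, with no calculation in hand. The forecaster reasoned that closing a four-membered ring in a thermal process would be electronically disfavoured. It argued that C8 would be the nucleophilic end of the double bond, while C9 would be the carbon that takes up cationic character when the nitrogen lone pair pushes in. The forecaster expected the natural polar match to put C8 onto the electrophilic carbon C6 and to leave C9 to pick up O3. It reasoned that the drawn pairing would do the opposite, and that the frontier orbitals would be mismatched at both ends. It concluded that the step should face a hard barrier.

The forecaster thought that C9-C6 would be the stronger bond of the two and that it would develop first. It expected C8-O3 to close afterward, largely beyond the saddle point. It reasoned that the transition state would already have to pay for the loss of both pi bonds, and that it should therefore lie late. The forecaster inferred that this staggered bond formation should give the path two stages through its single transition state.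

Now to the calculation, and first to our conventions for the board: barriers are counted from the complex of the two partners; unless something else is named they are given in electronic energy, in the gas phase, at B3LYP-D3(BJ)/def2-SVP. A word on the bonds as well: by bond order is meant the Wiberg bond order in the IAO basis.

We walk along the path with our eyes on two pairs of atoms, C9 with C6 and C8 with O3. Here is a place on the climb. 23% into the stretch of the path in which the bonds change, the electronic energy at B3LYP-D3(BJ)/def2-SVP in the gas phase stands at 42.6 kcal/mol above the complex of the two partners; C9-C6 is 2.08 Å long (bond order 0.18), C8-O3 is 2.41 Å long (0.07). Where along this stretch is the top? The transition state lies at 50% of the stretch of the path in which the bonds change. How high is it? At the top stands a 63.6 kcal/mol barrier in electronic energy above the complex of the two partners at B3LYP-D3(BJ)/def2-SVP in the gas phase. Beside it stands a 62.2 kcal/mol barrier in electronic energy above the complex of the two partners at ωB97M-V/def2-TZVP//B3LYP-D3(BJ)/def2-SVP in the gas phase.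

On the height of the climb, the blind forecast of 38.0 kcal/mol for the barrier in electronic energy above the complex of the two partners at B3LYP-D3(BJ)/def2-SVP in the gas phase lies 25.6 kcal/mol under the calculated value. Next we ask how the saddle point sits among the bond changes. The blind forecast that the transition state would be late does not hold: judged by how far the bond changes have come, the transition state is central.

Do the two new bonds change together or one after the other? We take each bond in turn. C9-C6 reaches half of its change at 45% of the stretch of the path in which the bonds change. C8-O3 reaches half of its change at 57% of that stretch. At the top itself, at the transition state, C8-O3 is less advanced than C9-C6. The blind forecast that C9-C6 would change before C8-O3 along the path has the numbers leaning in its favour: they put C9-C6 ahead, though not by enough on every measure for a firm call. And the shape of the path as a whole? The forecast that the path would run in two stages does not hold: along the path the bonds change in one stage.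

Past the top, we return to the same two pairs of atoms and read their distances and bond orders again. 77% into the stretch of the path in which the bonds change, the electronic energy at B3LYP-D3(BJ)/def2-SVP in the gas phase stands at 43.4 kcal/mol above the complex of the two partners; C9-C6 is 1.61 Å long (bond order 0.90), C8-O3 is 1.97 Å long (0.73).

At 77% of that stretch the path is not yet at its end: the energy there lies 40.0 kcal/mol above the minimum at the product end of the path. The calculation gives a 3.4 kcal/mol reaction energy in electronic energy between the minima at the two ends of the path at B3LYP-D3(BJ)/def2-SVP in the gas phase.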